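The ring of atoms in which the bonds change belongs to the saddle point of this step: `C[O:5][CH:3](C)[O:7][CH:8](C)C>>C[CH:3]=[O:7].C[O:5][CH:8](C)C`. A carbon-oxygen bond forms, two carbon-oxygen bonds break and a carbon-oxygen single bond becomes a double bond: this step and the other members of its class, steps that start from one molecule, taken from two public data sets and computed anew, share this pattern of bonds. For the class it counts which bonds change and which of them share an atom, nothing else in the molecule; no member has more than 10 non-hydrogen atoms.

The reactant, `C[O:5][CH:3](C)[O:7][CH:8](C)C`, is a mixed acetal of acetaldehyde, and the step starts from this one molecule and gives two. Its acetal carbon, C3, bears a methyl group and a hydrogen atom and is bonded to two oxygen atoms, O5 and O7. O5 has a methyl group as its second neighbour. O7 has C8 as its second neighbour, and C8 is the central carbon of an isopropyl group: it bears two methyl groups and a hydrogen atom. Each oxygen atom of the reactant has two single bonds, and no atom in the drawing carries a formal charge. The reacting atoms are C3, O5, C8 and O7, and at the saddle point they form a ring of four atoms. C8-O5 forms, C8-O7 breaks and C3-O5 breaks, while C3-O7 rises to a double bond. The products are acetaldehyde, `C[CH:3]=[O:7]`, in which C3 bears O7 as its carbonyl oxygen, and methyl isopropyl ether, `C[O:5][CH:8](C)C`, in which O5 is bonded to C8.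

Measured from the minimum at the reactant end of the path, the two barriers share one level, B3LYP-D3(BJ)/def2-SVP, which also gave geometries and harmonic frequencies; the gas counts as ideal, 1 atm, 298.15 K; in this class one molecule passes through the saddle point. From electronic to Gibbs free energy a barrier adds three changes: zero-point energy, thermal enthalpy, and entropy times minus the temperature. A correction of -4.6 kcal/mol leads from this step's barrier of 69.7 kcal/mol in electronic energy to 65.1 kcal/mol in free energy. -1.3 kcal/mol is the entropy term by itself: translation and nearly all rotation of the single molecule carry through to the saddle point unchanged. 110 steps counted for the class: a median correction of -2.1 kcal/mol, four in five between -3.4 kcal/mol and -0.9 kcal/mol; this step's correction lies under that range. Taking 2.1 kcal/mol off the electronic barrier of each of these steps gave the one in free energy to within 1.3 kcal/mol in at least four cases in five: the margin to keep. For this step the median correction gives 67.6 kcal/mol, the computed barrier 65.1 kcal/mol: a gap of 2.5 kcal/mol, outside the margin.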